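Let us start with what you can read off the drawing: `Fc1cc(F)cc([C:5]#[N+:3][S-:8])c1.C[C:1]#[C:7]Br>>C[c:1]1[c:5](-c2cc(F)cc(F)c2)[n:3][s:8][c:7]1Br`. What sits on C5? A phenyl ring carrying two fluorine atoms, both meta to the point of attachment. C5 is joined to N3 by a triple bond, and N3 carries a single bond to the terminal atom S8. You see a formal plus on N3 and a formal minus on S8, so this partner is a nitrile sulfide, a chain of three atoms with C5 and S8 as its ends. What sits on the other partner? C1 carries a methyl group, C7 carries a bromine atom, and the two carbons share a triple bond. So you have an alkyne with two different ends.

Which end meets which? Read the product, `C[c:1]1[c:5](-c2cc(F)cc(F)c2)[n:3][s:8][c:7]1Br`. The carbon with the phenyl ring, C5, is now bonded to C1, the carbon with the methyl group, and S8 is bonded to C7, the carbon with the bromine atom. So two bonds form: C5-C1 forms and S8-C7 forms. Does anything break? No bond does: every atom of the two partners stays in the product. The product holds a five-membered ring of three carbons, one nitrogen and one sulfur. Walk round it and you pass C1, C5, N3, S8 and C7, and then you are back at C1. The methyl group, the bromine atom and the fluorinated phenyl ring all stay on the carbons that carried them. The two formal charges are gone from the drawing of the product. All of this happens in one step, from two separate molecules to one ring.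

No structure was relaxed in a solvent: each number there rests on single points at the gas-phase geometries and is set against the gas phase; energies are electronic, at B3LYP-D3(BJ)/def2-SVP, the barrier counted from the complex of the two partners; 0.5 kcal/mol or less counts as about the same. For this step the calculation finds a barrier of 18.0 kcal/mol in the gas phase. Acetonitrile raises the barrier by 0.9 kcal/mol in the conductor-like model and raises it by 1.0 kcal/mol in SMD. Toluene raises the barrier by 0.5 kcal/mol in the conductor-like model and raises it by 0.7 kcal/mol in SMD: the first counts as about the same as in the gas phase. Between the two solvents in the conductor-like model the barrier differs by 0.4 kcal/mol, which counts as about the same. Look back at the drawing once more: in the ring of the product, C7 stands between S8 and C1. Charges are IAO charges. The labelled atoms are, as drawn, C5, N3 and S8 of the nitrile sulfide and C1 and C7 of the alkyne; C5-C1 and S8-C7 form at them, and C5-N3 and C1-C7 go from triple bonds to ring bonds. The labelled atoms bear about as much charge, whatever its sign, at the transition state as at the reactant end of the path. Take 100 steps computed alike whose labelled atoms bear about as much charge, signs aside, at the transition state: acetonitrile in the conductor-like model lowers the barrier in 46 of them, leaves it about the same in 36 and raises it in 18; this step is among the 18 with the higher barrier; in SMD acetonitrile raises this step's barrier.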